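Two bonds have to be made in the step `OC/[C:8](=[CH:9]\COC[CH:7]=[CH2:3])[CH:1]=[CH2:4]>>OC[C:8]1=[CH:1][CH2:4][CH2:3][C@H:7]2COC[C@@H:9]21`: C9-C7 and C4-C3. Three drawn double bonds change as well: C9-C8 drops to a single bond, C1-C4 drops to a single bond, and C7-C3 drops to a single bond, while C8-C1 rises to a double bond. No atom leaves the molecule, so the two structures are isomers. In the reactant `[CH2:3]=[CH:7]COC/[CH:9]=[C:8](/[CH:1]=[CH2:4])CO`, the atoms C9, C8, C1 and C4 make up the diene, with C9-C8 and C1-C4 as its double bonds and C8-C1 as the single bond between them. C7-C3 is the double bond of the other partner. C4 and C3 are both methylene ends, and C8 bears the hydroxymethyl group. C9 and C7 each carry one hydrogen and are tied to each other through a chain of a methylene group, the ether oxygen and a second methylene group. The step drawn here, read from left to right, is an intramolecular Diels-Alder reaction.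

The new bond C9-C7 closes a ring with the three atoms of that chain, and the atoms C9, C8, C1, C4, C3 and C7 make up the second ring. The product `OC[C:8]1=[CH:1][CH2:4][CH2:3][C@H:7]2COC[C@H:9]12` carries a six-membered ring fused to a five-membered ring that contains the oxygen. C8-C1 is the double bond that remains in it, and C4 and C3 are now adjacent methylene groups. C9 and C7 become stereocentres. The hydroxymethyl group stays outside both rings, and its bonds are the same in both drawings.

Unless the sentence names something else, read every energy as electronic energy at B3LYP-D3(BJ)/def2-SVP in the gas phase and every barrier as measured from the minimum at the reactant end of the path. Bond orders are Wiberg bond orders in the IAO basis and charges are IAO charges. Where on the path does the transition state lie? The transition state is reached at 44% of the stretch of the path in which the bonds change. The atom pairs to look at there are C9 with C7 and C4 with C3. 44% of the way along the stretch of the path in which the bonds change, the electronic energy at B3LYP-D3(BJ)/def2-SVP in the gas phase lies 16.6 kcal/mol above the minimum at the reactant end of the path; C9-C7 measures 2.19 Å (bond order 0.34), C4-C3 measures 2.34 Å (0.33). How high does the path climb? The calculation arrives at a barrier that comes to 16.6 kcal/mol in electronic energy above the minimum at the reactant end of the path at B3LYP-D3(BJ)/def2-SVP in the gas phase. Beside it stands a barrier that comes to 20.5 kcal/mol in electronic energy above the minimum at the reactant end of the path at ωB97M-V/def2-TZVP//B3LYP-D3(BJ)/def2-SVP in the gas phase. How far have the two forming bonds come at this saddle point? Early or late is judged here by the bond orders: on average the two forming bonds have come 33% of their way at the transition state (early under 40%, late over 60%), which makes it early; the place on the way, in per cent of the stretch, is a second measure. In the calculation, the ring fusion at the transition state is trans. The path runs in one stage.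

Beyond the saddle point, the same atom pairs remain the ones to read, C9 with C7 and C4 with C3. 95% of the way along the stretch of the path in which the bonds change, the electronic energy at B3LYP-D3(BJ)/def2-SVP in the gas phase lies 24.1 kcal/mol below the minimum at the reactant end of the path; C9-C7 measures 1.65 Å (bond order 0.91), C4-C3 measures 1.74 Å (0.94). The path goes on beyond the point at 95% of that stretch: the energy there is still 16.6 kcal/mol above the minimum at the product end of the path. The step as a whole has a reaction energy of -40.7 kcal/mol in electronic energy between the minima at the two ends of the path at B3LYP-D3(BJ)/def2-SVP in the gas phase.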